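`C[Si:8](C)(C)[C@@H:9]1[CH:5]=[CH:4][CH:1]=[C:6]1Cl>>C[Si:8](C)(C)[C:6]1(Cl)[CH:9]=[CH:5][CH:4]=[CH:1]1`

`C[Si:8](C)(C)[C@@H:9]1[CH:5]=[CH:4][CH:1]=[C:6]1c1ccco1>>C[Si:8](C)(C)[C:6]1(c2ccco2)[CH:9]=[CH:5][CH:4]=[CH:1]1`

One class holds both reactions shown: taken from left to right as drawn, either one is a [1,5]-sigmatropic shift of a silyl group around a cyclopentadiene ring.

The chloro member and the 2-furyl member share one frame: a five-membered carbon ring of C9, C5, C4, C1 and C6, plus a trimethylsilyl group with its silicon labelled Si8. On the left-hand side of each, C9 is the saturated ring carbon. It carries Si8 and a hydrogen, and the two ring double bonds lie between C5 and C4 and between C1 and C6. On the right-hand side, C6 is the saturated ring carbon and carries Si8. The bond changes are the same for the two members. Si8-C6 is the new bond; Si8-C9 is lost. C9-C5 rises to a double bond, C1-C4 rises to a double bond, C6-C1 drops to a single bond, and C4-C5 drops to a single bond. The one changed group is on C6: a chlorine atom in the chloro member, a furan ring bound through its carbon next to the ring oxygen in the 2-furyl member. On the left-hand side, it stands on C6, an atom of the forming bond, and next to C9, which holds Si8. On the right-hand side, it shares C6 with Si8 and again stands next to C9.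

Only the level changes; the reaction energies stay electronic and in the gas phase; reactants and products keep the structures optimised at B3LYP-D3(BJ)/def2-SVP, at whichever level their energy is computed; for both members the reaction energy is taken between the reactant and the product, each at its lowest located minimum, right-hand side less left-hand side; which member has the lower, that is the more negative, reaction energy is said only for differences above 1.0 kcal/mol.

The reaction energies at M06-2X/def2-TZVP are 4.3 kcal/mol (the chloro member) and 6.2 kcal/mol (the 2-furyl member): the chloro member is lower in reaction energy by 1.9 kcal/mol.

For the reaction energy at ωB97M-V/def2-TZVP the calculation returns 3.7 kcal/mol for the chloro member and 5.3 kcal/mol for the 2-furyl member: the chloro member is lower in reaction energy by 1.6 kcal/mol.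

Subtracting the chloro member's reaction energy from the 2-furyl member's gives the energy of a formal exchange: the 2-furyl member's reaction forwards, the chloro member's backwards.

The shifts from M06-2X/def2-TZVP to ωB97M-V/def2-TZVP are -0.6 kcal/mol (the chloro member) and -0.9 kcal/mol (the 2-furyl member): the difference goes from +1.9 kcal/mol to +1.6 kcal/mol, a change of 0.3 kcal/mol.

For 132 pairs from 107 reactions of the class, 0.3 kcal/mol is the median size of a difference's change, 0.4 kcal/mol that of a reaction energy's shift; in eight pairs out of ten the change is 0.6 kcal/mol or less; for the 114 pairs that can be ranked at M06-2X/def2-TZVP, the ranking at ωB97M-V/def2-TZVP is the same in 111, reversed in none and too close to call in 3; this pair is part of that count.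

If a further pair from the class is to be judged, estimate the difference at ωB97M-V/def2-TZVP by the one at M06-2X/def2-TZVP; eight times out of ten the two lie within 0.6 kcal/mol; the lower member stays the lower in 111 of 114 pairs that can be ranked; for a single reaction energy the median shift is 0.4 kcal/mol, above the difference's 0.3 kcal/mol yet under two times that; agreement between the two settings is counted; the accuracy of either level is a separate matter.

Held against that rule, this pair's difference changes by 0.3 kcal/mol, within the rule's 0.6 kcal/mol; the chloro member stays the lower member, at M06-2X/def2-TZVP and at ωB97M-V/def2-TZVP.

How often such an estimate holds was counted on some computed cases of the class; for further cases it may hold less often.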